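What happens at each atom when this ketene meets this alkyne? Look first at the groups on the reacting atoms in the drawing, `C[C:7](C)=[C:1]=O.CO[C:6]#[C:8]C>>CO[C:6]1=[C:8](C)[C:7](C)(C)[C:1]1=O`. The step drawn here, read from left to right, is a [2+2] cycloaddition of a ketene with an alkyne to a cyclobutenone. In the ketene, C7 carries two methyl groups and is doubly bonded to C1, and C1 is doubly bonded to the oxygen atom on its other side. In the alkyne, C6 carries a methoxy group, attached through that group's oxygen, and C8 carries a methyl group; a triple bond joins C6 and C8. Which end pairs with which? The labels tell you: C7-C8 forms, joining the carbon with the two methyl groups to the carbon with the one methyl group, and C1-C6 forms, joining the carbonyl carbon to the carbon with the methoxy group. In the same step, C7-C1 drops to a single bond and C6-C8 drops from a triple bond to a double bond. The product is a four-membered ring of C1, C6, C8 and C7. Barriers are heights above the separated molecules; every structure stays as optimised in the gas phase; a solvent model changes the energy alone; the barriers told here are electronic energies, all at B3LYP-D3(BJ)/def2-SVP. From the gas phase to a conductor-like polarizable continuum model of acetonitrile this step's barrier goes from 14.6 kcal/mol to 13.7 kcal/mol; that makes a shift of -0.9 kcal/mol. Looking at all 80 counted steps of this class, a median shift of -1.7 kcal/mol is found, and a span of -3.2 kcal/mol to -0.4 kcal/mol for eight of ten; this step belongs to those counted and lies within that span. Should a further step of the class come up, take 1.7 kcal/mol off its barrier in the gas phase to estimate the one in the conductor-like model of acetonitrile, in most cases within 1.5 kcal/mol, the span's greatest distance from the median; that margin is on the change of medium alone; with 1.5 kcal/mol of margin on 1.7 kcal/mol, eight cases of ten share the sign of the shift, while its size runs from -3.2 kcal/mol to -0.4 kcal/mol. For the step at hand, 14.6 kcal/mol less 1.7 kcal/mol gives 12.9 kcal/mol; computed in the conductor-like model of acetonitrile, the barrier is 13.7 kcal/mol, and that leaves 0.8 kcal/mol, inside the margin; with nothing taken off the gap would be 0.9 kcal/mol.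

How often such an estimate holds was counted on some computed cases of the class; for further cases it may hold less often.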